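The forecaster thought of a carbene insertion run backwards as soon as it saw the two structures. I follow that thought before I touch any number.

I start with what is drawn. The reactant is `C[O:6][C@H:1]1CO[C@H:2]1C`. It has a four-membered ring with one oxygen in it. C1 and C2 are neighbours in that ring. C1 carries H1 and the methoxy oxygen O6. C2 carries a methyl group and sits next to the ring oxygen. The product is `C[O+:6]=[C-:1]CO[CH2:2]C`. The ring is gone. C1-C2 breaks. C1-H1 breaks. C2-H1 forms. C1 ends up with only two neighbours, and the drawing gives it a formal negative charge next to a formally positive O6. That is the whole event: one hydrogen moves from C1 to C2 while the bond between those two carbons opens and O6-C1, as drawn, rises to a double bond.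

Now the forecaster's chain of thought. The forecaster reasoned that the reverse step, the divalent carbon inserting into a carbon-hydrogen bond, would cost almost nothing. It reasoned that the forward step gives up two bonds for one new bond and a divalent carbon, so the product should lie high above the reactant. The forecaster argued that the methoxy oxygen would share a lone pair with C1 and take some of that cost away. The forecaster concluded that the barrier should sit just above the reaction energy. It inferred from the easy reverse step that the saddle point should lie close to the product in geometry and in energy. The forecaster pictured C1-C2 as essentially severed at that point. It expected C2-H1 to be mostly made there, though still somewhat stretched. I have the expectations fixed. I move on.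

Geometry comes next. I take the ring bond. The optimised reactant has a C1-C2 distance of 1.56 Å at the reactant end of the path. At the saddle point the calculation finds a C1-C2 distance of 2.21 Å at the transition state. On this distance, the forecast of 2.25 Å for C1-C2 came out 0.04 Å too long, which counts as a hit.

I turn to the hydrogen. It starts with a C1-H1 distance of 1.11 Å at the reactant end of the path. I ask where it sits at the top. The optimised saddle point has a C1-H1 distance of 1.21 Å at the transition state. Toward its new partner I read a C2-H1 distance of 1.49 Å. The forecast of 1.35 Å for C2-H1 came out 0.14 Å too short, which counts as a hit. For reference, the finished bond shows a C2-H1 distance of 1.11 Å at the product end of the path. Three of the named atoms, C1, C2 and H1, form a ring at the transition state, and O6 stands outside it.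

What moves at the top? The structure carries a single imaginary frequency of 1099i cm-1. In that mode, of the stretching of the three forming and breaking bonds in the imaginary mode, C2-H1 makes up 81%. Next to it, of the stretching of the three forming and breaking bonds in the imaginary mode, C1-C2 makes up 0%.

Now the energy. I need a convention: unless something else is named, an energy here is an electronic energy at ωB97M-V/def2-TZVP on geometries from B3LYP-D3(BJ)/def2-SVP in the gas phase, and a barrier is counted from the minimum at the reactant end of the path. The climb comes out as a barrier of 73.7 kcal/mol in electronic energy above the minimum at the reactant end of the path at ωB97M-V/def2-TZVP//B3LYP-D3(BJ)/def2-SVP in the gas phase. For the height, the blind forecast of 72.0 kcal/mol for the barrier in electronic energy above the minimum at the reactant end of the path at ωB97M-V/def2-TZVP//B3LYP-D3(BJ)/def2-SVP in the gas phase came out 1.7 kcal/mol too low, which counts as a hit. The other end of the path gives a 41.9 kcal/mol reaction energy in electronic energy between the minima at the two ends of the path at ωB97M-V/def2-TZVP//B3LYP-D3(BJ)/def2-SVP in the gas phase. At this level the barrier sits further above the reaction energy, and the reverse step costs more, than the forecaster expected.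

One question is left. How far have the bonds come at the top? I fix the terms: the bond orders are of Wiberg's kind, in the IAO basis and the charges are IAO charges, at B3LYP-D3(BJ)/def2-SVP. The ring bond has a bond order of 0.51 for C1-C2 at the transition state, and C1-C2 has made 47% of its change in bond order. The old bond to hydrogen has a bond order of 0.65 for C1-H1, and C1-H1 has made 31% of its change in bond order. For the new bond, C2-H1 has made 30% of its change in bond order. That bond is less fully made than the forecaster expected. The bond to the methoxy oxygen shows a bond order of 1.18 for O6-C1. Over the set, the three forming and breaking bonds have made 36% of their change in bond order on average. Regarding the place of the saddle point on the path, the blind forecast that the transition state would be late does not hold: the saddle point is early.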